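`CC(=O)[CH:8]=[N+:9]=[N-:7].CS(=O)(=O)[C:6](C)=[CH2:5]`

Two bonds have to be made, C8-C5 and N7-C6, and none has to be broken outright. The partners are the diazo compound `CC(=O)[CH:8]=[N+:9]=[N-:7]` and the alkene `CS(=O)(=O)[C:6](C)=[CH2:5]`. In the first, C8 carries one hydrogen and an acetyl group and is drawn with a double bond to N9, which bears the formal positive charge; N9 is in turn drawn with a double bond to the terminal N7, which bears the formal negative charge. In the second, C5 is a methylene end, and C6 holds both a methyl group and a methylsulfonyl group. The product is `CC(=O)[C@@H:8]1[N:9]=[N:7][C@@:6](C)(S(C)(=O)=O)[CH2:5]1`, a ring of five atoms as drawn, in which C8, N9, N7, C6 and C5 are linked in that sequence. Reading the drawn structures side by side, C8-N9 drops to a single bond and C5-C6 drops to a single bond, while the two nitrogen atoms are drawn doubly bonded on both sides of the arrow. Both formal charges are gone in the product. C8 and C6 each become stereocentres.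

In the transition state the reacting atoms form a ring of five atoms, and the carbonyl of the acetyl group is s-trans to the C8-N9 bond.

The structures leave several things open. How many stages does the path have? Where on it does the transition state lie? How high is the barrier? At which places on the path do the two new bonds reach the midpoint of their change?

Two conventions come before any number. For the bonds, by bond order is meant the Wiberg bond order in the IAO basis. For the energies, unless something else is named, an energy here is an electronic energy at B3LYP-D3(BJ)/def2-SVP in the gas phase, and a barrier is counted from the complex of the two partners.

On the number of stages, the path runs in one stage.

The walk begins at the reactant end, where the things to look at are the two gaps, from C8 to the methylene carbon and from N7 to the substituted carbon. In the calculation, at 2% of the stretch of the path in which the bonds change the electronic energy at B3LYP-D3(BJ)/def2-SVP in the gas phase is 10.8 kcal/mol above the complex of the two partners, with C8-C5 at 2.62 Å (bond order 0.06), N7-C6 at 2.67 Å (0.04).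

The next thing to look for is the top of the profile. According to the computed path, the transition state lies at 41% of the stretch of the path in which the bonds change. As a verdict on its position, judged by how far the bond changes have come, the transition state is early. The geometry there deserves a look at the same two contacts: at 41% of the stretch of the path in which the bonds change the electronic energy at B3LYP-D3(BJ)/def2-SVP in the gas phase is 21.5 kcal/mol above the complex of the two partners, with C8-C5 at 2.12 Å (bond order 0.42), N7-C6 at 2.28 Å (0.30). Counted as a climb, this is a barrier of 21.5 kcal/mol in electronic energy above the complex of the two partners at B3LYP-D3(BJ)/def2-SVP in the gas phase. A single-point energy on the same geometry yields a barrier of 21.7 kcal/mol in electronic energy above the complex of the two partners at ωB97M-V/def2-TZVP//B3LYP-D3(BJ)/def2-SVP in the gas phase.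

Now the question of the midpoints can be taken up, one bond at a time. For the carbon-carbon contact, C8-C5 is half changed at 45% of the stretch of the path in which the bonds change. For the nitrogen-carbon contact, N7-C6 is half changed at 55% of that stretch.

What remains is the product end, where the ring is closed and the point of interest is what lengths and bond orders the two new bonds have and where the energy stands relative to the starting complex. The optimised path shows that at 98% of the stretch of the path in which the bonds change the electronic energy at B3LYP-D3(BJ)/def2-SVP in the gas phase is 7.3 kcal/mol below the complex of the two partners, with C8-C5 at 1.56 Å (bond order 0.95), N7-C6 at 1.63 Å (0.88).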